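In `CC[C:8]#[N+:9][CH2-:1].CS[C:6]#[C:5]C>>CC[C:8]1=[N:9][CH2:1][C:5](C)=[C:6]1SC`, the left-hand molecule carries an ethyl group on C8, while C1, joined to N9, is a methylene end with the formal negative charge; the formal positive charge sits on N9. In the second molecule, C5 carries a methyl group and C6 a methylthio group, and these two carbons share the triple bond. C8-C6 and C1-C5 are the two bonds that form, so a five-membered ring closes through C8, N9, C1, C5 and C6.

The step drawn here, read from left to right, is a 1,3-dipolar cycloaddition of a nitrile ylide to an alkyne.

The forecaster reasoned that the nitrile ylide was highly reactive and that its frontier gap to the alkyne was small. It thought that the sulfur lone pair would enrich C5. It reasoned that C1 would then attack a mismatched carbon and that this pairing would raise the barrier. It concluded that the reactivity of the ylide would still outweigh this cost. The forecaster argued that two new carbon-carbon sigma bonds would replace an alkyne pi bond and the weak bonding of the charge-separated ylide. It judged that the dipole would lie very high in energy and that the reaction energy would be strongly negative.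

What follows is electronic energy at ωB97M-V/def2-TZVP on geometries from B3LYP-D3(BJ)/def2-SVP in the gas phase, with each barrier counted from the separated molecules, wherever nothing else is named. The calculation arrives at a barrier of 6.9 kcal/mol at ωB97M-V/def2-TZVP//B3LYP-D3(BJ)/def2-SVP in the gas phase, in electronic energy, above the separated molecules. On this barrier, the blind forecast of 8.0 kcal/mol for the barrier in electronic energy above the separated molecules at ωB97M-V/def2-TZVP//B3LYP-D3(BJ)/def2-SVP in the gas phase came out 1.1 kcal/mol too high, which counts as a hit.

The same saddle point can be quoted in other kinds of energy. With zero-point energy included, the step shows a barrier of 7.8 kcal/mol at ωB97M-V/def2-TZVP//B3LYP-D3(BJ)/def2-SVP in the gas phase, in electronic energy with zero-point energy, above the separated molecules. At B3LYP-D3(BJ)/def2-SVP in the gas phase, electronic energy with zero-point energy in place of electronic energy moves the barrier, counted from the separated molecules, by 0.9 kcal/mol: the two values count as about the same. The enthalpy comes to a barrier of 7.4 kcal/mol at ωB97M-V/def2-TZVP//B3LYP-D3(BJ)/def2-SVP in the gas phase, in enthalpy, above the separated molecules. At B3LYP-D3(BJ)/def2-SVP in the gas phase, enthalpy in place of electronic energy moves the barrier, counted from the separated molecules, by 0.5 kcal/mol: the two values count as about the same.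

The free energy of activation is the free-energy difference between the saddle point and the separated molecules in their chosen standard state. The harmonic treatment yields a barrier of 20.6 kcal/mol at ωB97M-V/def2-TZVP//B3LYP-D3(BJ)/def2-SVP in the gas phase, in free energy (harmonic, 1 atm), above the separated molecules. At B3LYP-D3(BJ)/def2-SVP in the gas phase, free energy (harmonic, 1 atm) in place of electronic energy raises the barrier, counted from the separated molecules, by 13.7 kcal/mol. Treating the low modes after Grimme brings a barrier of 20.9 kcal/mol at ωB97M-V/def2-TZVP//B3LYP-D3(BJ)/def2-SVP in the gas phase, in free energy (low modes after Grimme, 1 atm), above the separated molecules. A change of standard state leads to a barrier of 18.7 kcal/mol at ωB97M-V/def2-TZVP//B3LYP-D3(BJ)/def2-SVP in the gas phase, in free energy (harmonic, 1 M), above the separated molecules. The same change, applied to the Grimme treatment, ends at a barrier of 19.0 kcal/mol at ωB97M-V/def2-TZVP//B3LYP-D3(BJ)/def2-SVP in the gas phase, in free energy (low modes after Grimme, 1 M), above the separated molecules. At B3LYP-D3(BJ)/def2-SVP in the gas phase, free energy (low modes after Grimme, 1 M) in place of electronic energy raises the barrier, counted from the separated molecules, by 12.1 kcal/mol.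

The step closes with a reaction energy of -91.2 kcal/mol at ωB97M-V/def2-TZVP//B3LYP-D3(BJ)/def2-SVP in the gas phase, in electronic energy, between the minima at the two ends of the path. The geometry method gives a reaction energy of -85.5 kcal/mol at B3LYP-D3(BJ)/def2-SVP in the gas phase, in electronic energy, between the minima at the two ends of the path. The separated species give a reaction energy of -96.5 kcal/mol at ωB97M-V/def2-TZVP//B3LYP-D3(BJ)/def2-SVP in the gas phase, in electronic energy, between the separate, relaxed molecules of the two sides. The blind forecast of -78.0 kcal/mol for the reaction energy in electronic energy between the separate, relaxed molecules of the two sides at ωB97M-V/def2-TZVP//B3LYP-D3(BJ)/def2-SVP in the gas phase came out 18.5 kcal/mol too high.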